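I start with what is drawn. The alkene is `[CH2:4]=[C:10](C)N(C)C(C)=O`. C10 carries a methyl group and a nitrogen, and that nitrogen bears a methyl group and an acetyl group. C4 is a plain methylene end. The other partner is `C[C:6](=[O:3])[O:9][OH:5]`, with O5 as the outer oxygen that holds H5.

Now the bookkeeping. C4-O5 forms and C10-O5 forms, so a three-membered ring closes. O5-O9 breaks. O5-H5 breaks and H5-O3 forms. What leaves is `CC(=O)O`, next to `CC(=O)N(C)[C@@]1(C)CO1`.

How high is the climb? The forecaster reasoned that the nitrogen lone pair feeds the double bond, which should help an electrophilic oxygen transfer. It reasoned that the acetyl group competes for that lone pair, so the help should be tempered. The methyl group on C10 was expected to add some donation. For the reaction energy, the forecaster argued that a weak oxygen-oxygen bond and a pi bond would be traded for two strong carbon-oxygen bonds. It thought the ring would offset only a small part of that release.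

I fix my convention before any number: unless something else is named, an energy here is an electronic energy at ωB97M-V/def2-TZVP on geometries from B3LYP-D3(BJ)/def2-SVP in the gas phase, and a barrier is counted from the separated molecules. For this saddle point the calculation gives a barrier in electronic energy above the separated molecules at ωB97M-V/def2-TZVP//B3LYP-D3(BJ)/def2-SVP in the gas phase that comes to 20.2 kcal/mol. On that climb, the blind forecast of 13.0 kcal/mol for the barrier in electronic energy above the separated molecules at ωB97M-V/def2-TZVP//B3LYP-D3(BJ)/def2-SVP in the gas phase came out 7.2 kcal/mol too low. Across the whole step I get a -52.9 kcal/mol reaction energy in electronic energy between the separate, relaxed molecules of the two sides at ωB97M-V/def2-TZVP//B3LYP-D3(BJ)/def2-SVP in the gas phase. The blind forecast of -55.0 kcal/mol for the reaction energy in electronic energy between the separate, relaxed molecules of the two sides at ωB97M-V/def2-TZVP//B3LYP-D3(BJ)/def2-SVP in the gas phase came out 2.1 kcal/mol too low.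

Next question: from where do I count? With the other starting point, the same saddle point has a barrier in electronic energy above the complex of the two partners at ωB97M-V/def2-TZVP//B3LYP-D3(BJ)/def2-SVP in the gas phase that comes to 29.7 kcal/mol. At the geometry's own level, counted from the complex of the two partners the barrier in electronic energy at B3LYP-D3(BJ)/def2-SVP in the gas phase is 14.1 kcal/mol higher than counted from the separated molecules. Keep basis-set superposition in mind: with a double-zeta basis, partners that sit close use each other's basis functions, so the complex and the saddle point both come out a few kcal/mol too low relative to the separated molecules.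

Then the level. I keep every geometry fixed and change only the energy method: with the saddle point and the minima on both sides kept as optimised at B3LYP-D3(BJ)/def2-SVP, the barrier in electronic energy above the separated molecules in the gas phase comes to 7.7 kcal/mol at B3LYP-D3(BJ)/def2-SVP, 12.7 kcal/mol at B3LYP/6-31G(d), 14.7 kcal/mol at PBE0-D3(BJ)/def2-TZVP and 20.2 kcal/mol at ωB97M-V/def2-TZVP. I take the shifts one by one. For the first, set against B3LYP-D3(BJ)/def2-SVP, B3LYP/6-31G(d)//B3LYP-D3(BJ)/def2-SVP raises the barrier, counted from the separated molecules, by 5.0 kcal/mol, both in electronic energy in the gas phase. For the second, set against B3LYP-D3(BJ)/def2-SVP, PBE0-D3(BJ)/def2-TZVP//B3LYP-D3(BJ)/def2-SVP raises the barrier, counted from the separated molecules, by 7.1 kcal/mol, both in electronic energy in the gas phase.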